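`C[N:7]=[CH2:3].C=[CH:8][NH:4]C`

Four bonds have to change hands here. C3-H4 forms and N7-H8 forms, while H4-N4 breaks and H8-C8 breaks. The two molecules that do this are `C[N:7]=[CH2:3]`, an imine with a methylene end, and `C=[CH:8][NH:4]C`, in which nitrogen N4 carries H4 and its neighbour C8 carries H8. Both hydrogens leave the same partner and both land on the other one, the former H4 on carbon C3 and the former H8 on nitrogen N7. What is left of the donor is `C=[C:8]=[N:4]C`, where N4-C8 rises to a double bond. The imine ends up as `C[NH:7][CH3:3]`, where C3-N7 drops to a single bond. Written out, the whole step is `C[N:7]=[CH2:3].C=[CH:8][NH:4]C>>C=[C:8]=[N:4]C.C[NH:7][CH3:3]`.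

At the saddle point the reacting atoms C3, H4, N4, C8, H8 and N7 form a ring of six atoms. The geometries of this saddle point and of the minima on both sides were optimised at B3LYP-D3(BJ)/def2-SVP. All other levels are single points on those structures.

For somebody who wants to use such a number, the questions are practical ones. How high is the barrier at the level of the geometries? What do the other levels give for it? How many kilocalories lie between one level and another? A word on conventions comes ahead of the energies: unless something else is named, an energy here is an electronic energy at B3LYP-D3(BJ)/def2-SVP in the gas phase, and a barrier is counted from the separated molecules.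

For the climb to the saddle point the result is this: on the geometries optimised at B3LYP-D3(BJ)/def2-SVP, the saddle point's and those of the minima on both sides, the barrier in electronic energy above the separated molecules in the gas phase comes to 49.3 kcal/mol at B3LYP-D3(BJ)/def2-SVP, 53.9 kcal/mol at B3LYP/def2-SVP, 59.2 kcal/mol at M06-2X/def2-TZVP and 60.5 kcal/mol at ωB97M-V/def2-TZVP.

The reaction energy gets the same treatment. The level of the geometries yields a reaction energy in electronic energy between the separate, relaxed molecules of the two sides at B3LYP-D3(BJ)/def2-SVP in the gas phase that comes to 7.8 kcal/mol. Leaving out the dispersion term, one finds a reaction energy in electronic energy between the separate, relaxed molecules of the two sides at B3LYP/def2-SVP//B3LYP-D3(BJ)/def2-SVP in the gas phase that comes to 7.0 kcal/mol. Next comes a reaction energy in electronic energy between the separate, relaxed molecules of the two sides at M06-2X/def2-TZVP//B3LYP-D3(BJ)/def2-SVP in the gas phase that comes to 6.7 kcal/mol. The remaining level has a reaction energy in electronic energy between the separate, relaxed molecules of the two sides at ωB97M-V/def2-TZVP//B3LYP-D3(BJ)/def2-SVP in the gas phase that comes to 7.4 kcal/mol.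

Now the differences in the barrier, each taken against the level of the geometries. As for the dispersion term, at B3LYP-D3(BJ)/def2-SVP, in electronic energy, the D3(BJ) dispersion term lowers the barrier, counted from the separated molecules, by 4.6 kcal/mol. Going from B3LYP-D3(BJ)/def2-SVP to M06-2X/def2-TZVP//B3LYP-D3(BJ)/def2-SVP, in electronic energy in the gas phase, raises the barrier, counted from the separated molecules, by 9.9 kcal/mol. Going from B3LYP-D3(BJ)/def2-SVP to ωB97M-V/def2-TZVP//B3LYP-D3(BJ)/def2-SVP, in electronic energy in the gas phase, raises the barrier, counted from the separated molecules, by 11.2 kcal/mol.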